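In `C=[C:9](C)[N:3](C)C.N[CH2:4]N>>C=[C:9](C)[CH:4](N)N.C[NH:3]C`, C4-C9 and H4-N3 have to form, and C4-H4 and N3-C9 have to break. In this step, as in every member of its class, a carbon-carbon bond forms, a hydrogen-nitrogen bond forms, a carbon-hydrogen bond breaks and a carbon-nitrogen bond breaks; the members are steps that start from two molecules, all from a public data set and recomputed here. For the class it counts which bonds change and which of them share an atom, nothing else in the molecules; no member has more than 10 non-hydrogen atoms.

One partner is an enamine, `C=[C:9](C)[N:3](C)C`. Its C9 is an alkene carbon: a double bond joins it to an unlabelled methylene end, and it also bears a methyl group and N3. It carries no hydrogen. N3 is a tertiary amine nitrogen, bonded to C9 and to two methyl groups, with no hydrogen of its own. The other partner is methanediamine, `N[CH2:4]N`. Its one carbon, C4, bears two amino groups and two hydrogens, and H4 is one of those hydrogens. The two are equivalent as drawn; H4 is simply the name for the one that moves. Neither partner has a ring or a formal charge. At the saddle point the reacting atoms form a ring of four atoms, in the order C4, C9, N3, H4. In the products, a new carbon-carbon single bond joins C4 to the alkene carbon C9, giving `C=[C:9](C)[CH:4](N)N`, where C4 bears C9, two amino groups and one hydrogen. N3 now bears the former H4, and that nitrogen belongs to dimethylamine, `CNC`.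

Measured from the separated molecules, the two barriers share one level, B3LYP-D3(BJ)/def2-SVP in the gas phase, which also gave geometries and harmonic frequencies; in this class two molecules meet at the saddle point. No vibration is ever at rest; what all of them keep at absolute zero is the zero-point energy, and its change enters the barrier. This step's barrier goes from 73.7 kcal/mol in electronic energy to 72.1 kcal/mol with zero-point energy: by -1.6 kcal/mol. 130 of this class's steps give a median correction of -1.6 kcal/mol; their middle four fifths span -2.6 kcal/mol to -0.4 kcal/mol; the step told here lies inside that range. Taking 1.6 kcal/mol off the electronic barrier of each of these steps gave the one with zero-point energy to within 1.2 kcal/mol in at least four cases in five: the margin to keep. For this step the median correction gives 72.1 kcal/mol, the computed barrier 72.1 kcal/mol: a gap of 0.0 kcal/mol, inside the margin.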